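In `Cl[C:9]([CH:6]=[CH2:3])=[CH2:2].Fc1cc(F)cc(C[CH:1]=[O:5])c1>>Fc1cc(F)cc(C[C@@H:1]2[CH2:2][C:9](Cl)=[CH:6][CH2:3][O:5]2)c1`, the chlorine sits on C9, the inner diene carbon next to the methylene end C2, and C6, the other inner carbon, carries a hydrogen beside the methylene end C3. On the second molecule, C1 is the aldehyde carbon, double-bonded to O5 and bearing one hydrogen. Its other neighbour is a methylene group that leads to a benzene ring with two fluorine atoms.

Which bonds must change? Between the two sides of the drawing, C2-C1 forms and C3-O5 forms, so the two methylene ends of the chlorinated diene end up bonded to the aldehyde carbon and the aldehyde oxygen. C1-O5 drops to a single bond. C2-C9 drops to a single bond, C6-C3 drops to a single bond, and C9-C6 rises to a double bond. The product holds a ring of six atoms, O5, C1, C2, C9, C6 and C3, with the chlorine still on C9. The step drawn here, read from left to right, is a hetero-Diels-Alder reaction of a diene with a heterodienophile.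

The saddle point and the minima on both sides were optimised at B3LYP-D3(BJ)/def2-SVP, and every other level here is a single point on those geometries. At the saddle point the reacting atoms form a ring of six atoms, and the transition state is exo. How high is the barrier, and how far does the number differ from one level to another? Does the reaction energy differ as well? Energies are given in electronic energy at B3LYP-D3(BJ)/def2-SVP in the gas phase and a barrier is counted from the separated molecules, unless something else is named.

What does each of the other levels do to the barrier? Start with the two levels that keep the functional of the geometry's own level. From B3LYP-D3(BJ)/def2-SVP to B3LYP/def2-SVP//B3LYP-D3(BJ)/def2-SVP the barrier, counted from the separated molecules, rises by 9.0 kcal/mol; both barriers are in electronic energy in the gas phase. From B3LYP-D3(BJ)/def2-SVP to B3LYP-D3(BJ)/def2-TZVP//B3LYP-D3(BJ)/def2-SVP the barrier, counted from the separated molecules, rises by 3.6 kcal/mol; both barriers are in electronic energy in the gas phase.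

Three levels with functionals of other names remain. The next one also carries a basis set of its own. From B3LYP-D3(BJ)/def2-SVP to M06-2X/6-31G(d)//B3LYP-D3(BJ)/def2-SVP the barrier, counted from the separated molecules, rises by 2.1 kcal/mol; both barriers are in electronic energy in the gas phase. The one after it keeps the basis set of the geometry's own level. From B3LYP-D3(BJ)/def2-SVP to PBE0-D3(BJ)/def2-SVP//B3LYP-D3(BJ)/def2-SVP the barrier, counted from the separated molecules, falls by 1.9 kcal/mol; both barriers are in electronic energy in the gas phase. The last has both a functional and a basis set of its own. From B3LYP-D3(BJ)/def2-SVP to ωB97X-D/6-311+G(d,p)//B3LYP-D3(BJ)/def2-SVP the barrier, counted from the separated molecules, rises by 4.6 kcal/mol; both barriers are in electronic energy in the gas phase.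

With the shifts told, the barriers themselves remain, in the same order of levels, beginning from the geometry's own. With the saddle point and the minima on both sides kept as optimised at B3LYP-D3(BJ)/def2-SVP, the barrier in electronic energy above the separated molecules in the gas phase comes to 17.2 kcal/mol at B3LYP-D3(BJ)/def2-SVP, 26.2 kcal/mol at B3LYP/def2-SVP, 20.8 kcal/mol at B3LYP-D3(BJ)/def2-TZVP, 19.3 kcal/mol at M06-2X/6-31G(d), 15.3 kcal/mol at PBE0-D3(BJ)/def2-SVP and 21.8 kcal/mol at ωB97X-D/6-311+G(d,p).

Now the reaction energies, level by level in that order. The geometry's own level gives a -30.0 kcal/mol reaction energy between the separate, relaxed molecules of the two sides, in electronic energy at B3LYP-D3(BJ)/def2-SVP in the gas phase. Next stands a -23.1 kcal/mol reaction energy between the separate, relaxed molecules of the two sides, in electronic energy at B3LYP/def2-SVP//B3LYP-D3(BJ)/def2-SVP in the gas phase. Then comes a -23.2 kcal/mol reaction energy between the separate, relaxed molecules of the two sides, in electronic energy at B3LYP-D3(BJ)/def2-TZVP//B3LYP-D3(BJ)/def2-SVP in the gas phase. Beside these stands a -36.4 kcal/mol reaction energy between the separate, relaxed molecules of the two sides, in electronic energy at M06-2X/6-31G(d)//B3LYP-D3(BJ)/def2-SVP in the gas phase. The calculation also holds a -38.5 kcal/mol reaction energy between the separate, relaxed molecules of the two sides, in electronic energy at PBE0-D3(BJ)/def2-SVP//B3LYP-D3(BJ)/def2-SVP in the gas phase. The series closes with a -30.6 kcal/mol reaction energy between the separate, relaxed molecules of the two sides, in electronic energy at ωB97X-D/6-311+G(d,p)//B3LYP-D3(BJ)/def2-SVP in the gas phase.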